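`CCOC(=O)[C@H:6]([CH2:9][CH:5]=[CH2:2])[CH:1]=[CH2:7]>>CCOC(=O)/[CH:6]=[CH:1]\[CH2:7][CH2:2][CH:5]=[CH2:9]`

`c1ccc(O[C@@H:6]([CH2:9][CH:5]=[CH2:2])[CH:1]=[CH2:7])cc1>>c1ccc(O/[CH:6]=[CH:1]\[CH2:7][CH2:2][CH:5]=[CH2:9])cc1`

The two reactions drawn here belong to one class: read from left to right, each is a Cope rearrangement.

Both reactions involve the same six carbon atoms, which form an open chain in each reactant: a vinyl group, C1 and C7, is bonded to C6; C6 is bonded to the methylene carbon C9; and C9 carries another vinyl group, C5 and C2. The bond C2-C7 forms between the two ends of this chain, and the bond C9-C6 breaks. In the same step, C1-C7 and C2-C5 drop to single bonds, while C6-C1 and C5-C9 rise to double bonds. The one group that is changed stands directly on C6, a reacting atom that loses its bond to C9. In the ethoxycarbonyl member, C6 carries an ethyl ester group through its carbonyl carbon; in the phenoxy member, C6 carries the oxygen of a phenyl ether. The products are open-chain dienes with a terminal double bond C5-C9 and the double bond C6-C1, with the methylene carbons C2 and C7 between them. C6-C1 is drawn with C7 and the group on C6 on the same side. The ethoxycarbonyl member gives an ester, the phenoxy member a phenyl ether.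

Gaps of 1.0 kcal/mol or less are left uncalled; for either member a barrier is the height above the reactant at its lowest located minimum; the geometries come from the gas phase for both media; the numbers compared are electronic energies at B3LYP-D3(BJ)/def2-SVP. The barriers in the gas phase are 28.0 kcal/mol for the ethoxycarbonyl member and 31.3 kcal/mol for the phenoxy member; the ethoxycarbonyl member's is the lower by 3.3 kcal/mol. The ethoxycarbonyl member comes to a barrier of 28.2 kcal/mol in a conductor-like polarizable continuum model of toluene, the phenoxy member to one of 31.4 kcal/mol, a gap of 3.2 kcal/mol with the ethoxycarbonyl member as the lower. The barriers move by +0.2 kcal/mol for the ethoxycarbonyl member and by +0.1 kcal/mol for the phenoxy member between the gas phase and the conductor-like model of toluene; the gap, the phenoxy member's barrier less the ethoxycarbonyl member's, goes from +3.3 kcal/mol to +3.2 kcal/mol: a move of 0.1 kcal/mol. Across 254 counted pairs of 197 reactions in this class, the sizes of the moves have these medians: 0.1 kcal/mol for a barrier, 0.1 kcal/mol for a gap; for eight of ten gaps the move is 0.3 kcal/mol or less; counted over the 154 pairs whose gap is called in the gas phase: the same order in the conductor-like model of toluene in 150, the other order in none, too close to call in 4; the count takes in this pair too. As for a further pair of this class, the estimate of the gap in the conductor-like model of toluene is the gap in the gas phase, to within 0.3 kcal/mol in eight cases of ten; a single barrier moves no further here than a gap: 0.1 kcal/mol in the median against 0.1 kcal/mol; these numbers are on the change of medium alone, not on how true the continuum model is. With 0.1 kcal/mol, the move of this pair's gap lies within the allowance of 0.3 kcal/mol; the pair's order holds: the ethoxycarbonyl member has the lower barrier in the gas phase and in the conductor-like model of toluene.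

How often such an estimate holds was counted on some computed cases of the class; for further cases it may hold less often.

On the same geometries the more reliable ωB97M-V/def2-TZVP gives gas-phase barriers of 35.7 kcal/mol for the ethoxycarbonyl member and 38.4 kcal/mol for the phenoxy member.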